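What could the forecaster see? It could see the structures of the step, which bonds change, the level and the medium. Every number of the calculation stayed hidden from it. The step as drawn is `CC(C)[C@H]1[C@H]([N+](=O)[O-])[C@@:7]2(C)[N:1]=[CH:2][C@@H:9]1[N:4]=[N:6]2>>CC(C)[C@H]1[C@H]([N+](=O)[O-])[C:7](C)=[N:1][CH:2]=[CH:9]1.[N:4]#[N:6]`. The step drawn here, read from left to right, is a retro-Diels-Alder loss of dinitrogen from the bicyclic adduct of an azine and an alkene.

What can anyone read off that drawing? C7 and C9 are the bridgeheads of the reactant. C7 carries the methyl group and is bonded to N1 and N6, while C9 is bonded to C2 and N4. The nitro group and the isopropyl group stand on the two carbons of the third bridge. C7-N6 and N4-C9 break, and N4 and N6 leave as dinitrogen. N6-N4 rises to a triple bond. In the ring that stays behind, C7-N1 and C9-C2 each rise to a double bond, and C2-N1 drops to a single bond.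

Are the two breaking bonds alike? The forecaster judged them to be inequivalent. It mistakenly reasoned that electron deficiency developing at C7 would spread onto the lone pair of N1, but that lone pair lies in the plane of the imine, and it is the C2-N1 π bond that comes into conjugation with C7. It also reasoned that the methyl group would add further help there. The forecaster argued that C9 would draw only weaker help from the adjacent C2. C7-N6 was therefore expected to stretch considerably further than N4-C9 at the transition state. The forecaster thought dinitrogen an exceptionally stable leaving fragment and expected a strongly exothermic step. That driving force should push the transition state toward the reactant side, which would make it early. The forecaster reasoned that relief of the eclipsing in the bicyclic frame would lower the barrier. It guessed one figure for the height and one for each of the two lengths.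

What does the loss of dinitrogen release, and what does it cost to reach the top? Any height needs a stated basis first: unless something else is named, barriers are counted from the minimum at the reactant end of the path and given in electronic energy, in the gas phase, at ωB97M-V/def2-TZVP//B3LYP-D3(BJ)/def2-SVP. Between the two ends, the calculation finds a -37.0 kcal/mol reaction energy in electronic energy between the minima at the two ends of the path at ωB97M-V/def2-TZVP//B3LYP-D3(BJ)/def2-SVP in the gas phase. How high is the climb? The path crosses a 9.6 kcal/mol barrier in electronic energy above the minimum at the reactant end of the path at ωB97M-V/def2-TZVP//B3LYP-D3(BJ)/def2-SVP in the gas phase. The blind forecast of 28.0 kcal/mol for the barrier in electronic energy above the minimum at the reactant end of the path at ωB97M-V/def2-TZVP//B3LYP-D3(BJ)/def2-SVP in the gas phase was 18.4 kcal/mol too high.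

Is the point at the top a genuine saddle? The optimised structure there has a single imaginary frequency of 485i cm-1. What do the breaking bonds look like at that point? Start with the bond at C7, where the calculation sets C7-N6 at 1.52 Å at the reactant end of the path beside C7-N6 at 1.80 Å at the transition state. The forecast of 2.05 Å for C7-N6 was 0.25 Å too long. The bond at C9 needs the same check, and the same comparison gives N4-C9 at 1.52 Å at the reactant end of the path and N4-C9 at 1.83 Å at the transition state. The forecast of 1.80 Å for N4-C9 was 0.03 Å too short, which counts as a hit.

The next question needs a measure of its own: by bond order is meant the Wiberg bond order in the IAO basis, by charge the IAO charge, at B3LYP-D3(BJ)/def2-SVP. How much of each breaking bond survives at the saddle point? The structure there has C7-N6 with a bond order of 0.58 at the transition state and N4-C9 with a bond order of 0.58. What of the departing nitrogens? They hold N6-N4 with a bond order of 2.33. The ring that stays behind carries C7-N1 with a bond order of 1.24, C9-C2 with a bond order of 1.24 and C2-N1 with a bond order of 1.58.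

Where does each breaking bond stand on its way to the product? C7-N6 has covered 36% of the way to its product bond order, and N4-C9 has covered 37% of the way to its product bond order. What does the motion over the top involve? Of the stretching of the two breaking bonds in the imaginary mode, C7-N6 makes up 46%. Does the path divide into parts? Along the path the bonds change in one stage, and along the path N4-C9 and C7-N6 change together. Where, then, does the saddle point lie along the path? On average the two breaking bonds stand at 37% of their change in bond order at the transition state. The blind forecast that the transition state would be early holds: the saddle point is early.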